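The question is what the step `CN(C)[C:7](=[CH2:1])[O:9][CH2:4]/[CH:3]=[CH:5]/CO>>CN(C)[C:7]([CH2:1][C@@H:5](CO)[CH:3]=[CH2:4])=[O:9]` does to its bonds and how its computed barrier stands in its class. The bond C1-C5 has to be made and the bond O9-C4 has to be broken. As drawn, from left to right, this step is a Claisen-type [3,3]-sigmatropic rearrangement of an allyl vinyl or allyl aryl ether, sulfide or amine. In the reactant `[CH2:1]=[C:7]([O:9][CH2:4]/[CH:3]=[CH:5]/CO)N(C)C`, C7 bears the methylene end C1 through a double bond, the oxygen O9 and a dimethylamino group. O9 is bonded to the methylene carbon C4, C4 to C3, and C3 through a trans double bond to C5, which bears a hydroxymethyl group. On the way to the product `[CH2:4]=[CH:3][C@H:5](CO)[CH2:1][C:7](=[O:9])N(C)C`, C7-O9 rises to a double bond and C1-C7 drops to a single bond, and C7 is the carbonyl carbon of a dimethylamide group. C4-C3 rises to a double bond and C3-C5 drops to a single bond. In the product, C1 is a methylene group between C7 and C5, and C5 is a stereocentre that carries the vinyl group made up of C3 and C4. All barriers rest on electronic energies from B3LYP-D3(BJ)/def2-SVP; the zero of every barrier is the reactant at its lowest located minimum; no structure was relaxed in a solvent model: each such model acts on the gas-phase geometries as they are. For this step a barrier of 19.7 kcal/mol in the gas phase stands beside one of 18.0 kcal/mol in a conductor-like polarizable continuum model of acetonitrile, a shift of -1.7 kcal/mol with the change of medium. Taking the 2,229 counted steps of the class together, the shifts centre on a median of -1.2 kcal/mol, with eight of ten inside -2.1 kcal/mol to -0.2 kcal/mol; this step is one of the counted; it lies within that span. If a further step of this class is in question, the barrier in the conductor-like model of acetonitrile is estimated as the one in the gas phase less 1.2 kcal/mol; that estimate has a margin of 1.0 kcal/mol, the farthest that the span runs from its median; the margin takes up the spread of the shift: how near a continuum model comes to a real solvent is another matter; at 1.0 kcal/mol the margin is over half of the median's 1.2 kcal/mol: the rule says which way the barrier shifts rather than how far. With this step's own numbers the rule reads 19.7 kcal/mol less 1.2 kcal/mol, or 18.5 kcal/mol, beside 18.0 kcal/mol computed in the conductor-like model of acetonitrile, a distance of 0.5 kcal/mol, inside the margin; the barrier in the gas phase, left as it is, lies 1.7 kcal/mol from the value computed in the conductor-like model of acetonitrile.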